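The ethyl member: `CC[C:7](=[CH2:6])[CH:1]=[O:3].C1C[CH:8]=[CH:5]O1>>CC[C:7]1=[CH:1][O:3][C@H:5]2OCC[C@H:8]2[CH2:6]1`

The chloro member: `Cl[C:7](=[CH2:6])[CH:1]=[O:3].C1C[CH:8]=[CH:5]O1>>Cl[C:7]1=[CH:1][O:3][C@@H:5]2OCC[C@@H:8]2[CH2:6]1`

Taken from left to right as drawn, the one reaction is a hetero-Diels-Alder reaction of a heterodiene with an alkene and so is the other.

Same in both reactions: the partner `[CH:8]1=[CH:5]OCC1`, a five-membered ring with one oxygen, in which C5 of the C8-C5 double bond is bonded to that ring oxygen. The other molecule on the left-hand side is `[CH2:6]=[C:7]([CH:1]=[O:3])CC` for the ethyl member and `[CH2:6]=[C:7](Cl)[CH:1]=[O:3]` for the chloro member: C6 is a terminal methylene carbon double-bonded to C7, and C7 is singly bonded to the aldehyde carbon C1, which carries O3 by a double bond.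

The right-hand side of each reaction is one bicyclic molecule, `CC[C:7]1=[CH:1][O:3][C@H:5]2OCC[C@H:8]2[CH2:6]1` for the ethyl member and `Cl[C:7]1=[CH:1][O:3][C@@H:5]2OCC[C@@H:8]2[CH2:6]1` for the chloro member. Two bonds form: C6-C8 and O3-C5. They close a six-membered ring of C6, C7, C1, O3, C5 and C8, which shares C8-C5 with the five-membered ring. C6-C7, C1-O3 and C8-C5 each drop to a single bond, and C7-C1 rises to a double bond.

The one change from member to member is the group on C7: ethyl in the ethyl member, chlorine in the chloro member. On the left-hand side it sits on C7 of the C6-C7 double bond. On the right-hand side it sits on C7 of the C7-C1 double bond, directly on an atom whose bonds change, and one bond away from C6, where C6-C8 forms.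

Lower means more negative or less positive, and a lower member is named only where the two differ by more than 1.0 kcal/mol; the four numbers rest on the structures optimised in the gas phase; the four reaction energies are electronic energies, computed at B3LYP-D3(BJ)/def2-SVP; both reaction energies are defined alike: the difference between the separate, relaxed molecules of the two sides, with the left-hand side subtracted.

Taken in the gas phase, the reaction energy is -33.2 kcal/mol in the ethyl member's case and -36.3 kcal/mol in the chloro member's; the chloro member's reaction energy is the lower of the two, by 3.1 kcal/mol.

In a conductor-like polarizable continuum model of acetonitrile the reaction energy of the ethyl member is -31.2 kcal/mol and that of the chloro member -35.4 kcal/mol: the chloro member is lower in reaction energy by 4.2 kcal/mol.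

On paper, the chloro member's reaction forwards and the ethyl member's backwards add up to an exchange, whose energy is the chloro member's reaction energy less the ethyl member's.

The ethyl member's reaction energy shifts by +2.0 kcal/mol between the gas phase and the conductor-like model of acetonitrile; the chloro member's shifts by +0.9 kcal/mol: the difference goes from -3.1 kcal/mol to -4.2 kcal/mol, a change of 1.1 kcal/mol.

For this class the count runs over 112 pairs, which draw on 141 reactions: by size, reaction energies shift by 2.4 kcal/mol in the median and differences change by 0.6 kcal/mol; eight in ten differences change by no more than 1.3 kcal/mol; 76 pairs can be ranked in the gas phase, and in the conductor-like model of acetonitrile the ranking is unchanged in 73, reversed in none and lost, as too close, in 3; this pair was itself counted.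

For a pair of the class that was not counted, the difference in the gas phase serves as the estimate in the conductor-like model of acetonitrile, to within 1.3 kcal/mol eight times out of ten; in 73 of the 76 ranked pairs the lower member stays the same; the 0.6 kcal/mol of a difference compares with 2.4 kcal/mol for a reaction energy on its own: at least double; agreement between the two settings is counted; the accuracy of the continuum model is a separate matter.

Held against that rule, this pair's difference changes by 1.1 kcal/mol, within the rule's 1.3 kcal/mol; in the gas phase as in the conductor-like model of acetonitrile, the lower reaction energy belongs to the chloro member.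

How often such an estimate holds was counted on some computed cases of the class; for further cases it may hold less often.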